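`CC(C)/[CH:2]=[S+:8]/[O-:1].C[C:4](C)=[CH:6]C(F)F>>CC(C)[C@@H:2]1[S:8][O:1][C@H:6](C(F)F)[C:4]1(C)C`

`CC(C)/[CH:2]=[S+:8]/[O-:1].C[C:4](C)=[CH:6]C=O>>CC(C)[C@@H:2]1[S:8][O:1][C@H:6](C=O)[C:4]1(C)C`

Taken from left to right as drawn, the one reaction is a 1,3-dipolar cycloaddition of a sulfine (a thiocarbonyl oxide) to an alkene and so is the other.

Both reactions start from the same sulfine, `CC(C)/[CH:2]=[S+:8]/[O-:1]`: C2 carries an isopropyl group and is double-bonded to S8, and S8 is bonded to O1, with a formal positive charge on S8 and a formal negative charge on O1. The other molecule on the left-hand side is in each case an alkene with a C4-C6 double bond and two methyl groups on C4. For the difluoromethyl member this alkene is `C[C:4](C)=[CH:6]C(F)F`, and for the formyl member it is `C[C:4](C)=[CH:6]C=O`. The right-hand side of each reaction is a single molecule with a five-membered ring of C2, S8, O1, C6 and C4. In both members the new bonds are C2-C4 and O1-C6. C2-S8 drops to a single bond, C4-C6 drops to a single bond, and the formal charges on S8 and O1 are gone. The one group that changes is the substituent on C6, difluoromethyl in the difluoromethyl member and formyl in the formyl member. On both sides of each reaction it sits directly on C6, an atom whose bonds change.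

The level B3LYP-D3(BJ)/def2-SVP and electronic energy are common to the four reaction energies; the structures of reactants and products were optimised once, in the gas phase, and both media use them; for both members the reaction energy is taken between the separate, relaxed molecules of the two sides, right-hand side less left-hand side; lower means more negative or less positive, and a lower member is named only where the two differ by more than 1.0 kcal/mol.

In the gas phase, -41.4 kcal/mol is computed as the reaction energy of the difluoromethyl member, -35.6 kcal/mol as that of the formyl member: a difference of 5.8 kcal/mol, and the difluoromethyl member lies lower.

The reaction energies in a conductor-like polarizable continuum model of toluene are -39.3 kcal/mol (the difluoromethyl member) and -33.3 kcal/mol (the formyl member); the difluoromethyl member's reaction energy is the lower of the two, by 6.0 kcal/mol.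

On paper, the formyl member's reaction forwards and the difluoromethyl member's backwards add up to an exchange, whose energy is the formyl member's reaction energy less the difluoromethyl member's.

The step from the gas phase to the conductor-like model of toluene changes the reaction energy of the difluoromethyl member by +2.1 kcal/mol and that of the formyl member by +2.3 kcal/mol; the difference reads +5.8 kcal/mol in the gas phase and +6.0 kcal/mol in the conductor-like model of toluene and so changes by 0.2 kcal/mol.

For 480 pairs from 376 reactions of the class, signs aside, the median is 1.8 kcal/mol for a reaction energy's shift and 0.3 kcal/mol for a difference's change, and 0.5 kcal/mol bounds the change in eight pairs out of ten; a lower member is named in the gas phase in 374 pairs; in the conductor-like model of toluene that member stays lower in 364, gives way in none, and the call is too close in 10; that count includes this pair.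

In the case of one more pair from this class, take the difference as it stands in the gas phase and use that value in the conductor-like model of toluene: eight pairs out of ten stay within 0.5 kcal/mol; in 364 of the 374 ranked pairs the lower member stays the same; single reaction energies are shifted at least twice as much, 1.8 kcal/mol against 0.3 kcal/mol in the median; the counts compare one setting with the other and give no verdict on the continuum model.

Held against that rule, this pair's difference changes by 0.2 kcal/mol, within the rule's 0.5 kcal/mol; the ranking is the same both times: the difluoromethyl member lies lower in the gas phase and in the conductor-like model of toluene.

How often such an estimate holds was counted on some computed cases of the class; for further cases it may hold less often.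

A basis as small as def2-SVP describes oxidised sulfur poorly. The gas-phase reaction energies are better taken from ωB97M-V/def2-TZVP, which on the same geometries gives -33.1 kcal/mol for the difluoromethyl member and -29.8 kcal/mol for the formyl member.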